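Read `C/[CH:4]=[C:8](/C)C[C:9](=O)[OH:2]>>C[C@@H:4]1[C:9](=O)C[C@@:8]1(C)[OH:2]` and name by label the bonds that have to be made and broken: what becomes of C9-C4, C8-O2, C9-O2 and C8-C4? A class here gathers steps in which the same bonds change; in this step a carbon-carbon bond forms, a carbon-oxygen bond forms, a carbon-oxygen bond breaks and a carbon-carbon double bond becomes a single bond; its fellow members are steps that start from one molecule, from a public data set, recomputed here. In the steps of one class the same bonds change and the same ones share an atom; the members have at most 10 non-hydrogen atoms.

You can answer from the drawing. C9-C4 and C8-O2 have to be made, C9-O2 has to be broken, and C8-C4 drops to a single bond. What is the reactant? It is an open-chain carboxylic acid with one carbon-carbon double bond. C9 is the acid carbon: it carries the carbonyl oxygen and the hydroxyl oxygen O2, and a methylene group links it to C8. C8 is one end of the double bond and carries a methyl group; C4, the other end, carries a methyl group and a hydrogen. What is new in the product? It is a cyclobutanone, a four-membered ring of C4, C9, the methylene carbon and C8. C9 is now the ketone carbon of that ring, C8 bears a methyl group and the hydroxyl group, and C4 bears a methyl group and a hydrogen. C4 and C8 are stereocentres as drawn. And the saddle point? There the reacting atoms form a ring of four atoms.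

Electronic energies in the gas phase, barriers from the minimum at the reactant end of the path; both levels on geometries from B3LYP-D3(BJ)/def2-SVP. From B3LYP/def2-SVP to B3LYP-D3(BJ)/def2-SVP this step's barrier goes from 95.1 kcal/mol to 95.0 kcal/mol: by -0.1 kcal/mol. In its class, 125 steps computed alike, the same change comes to -0.6 kcal/mol in the median and to between -1.5 kcal/mol and +0.1 kcal/mol in eight of ten: this step lies inside that span. A median move of -0.6 kcal/mol is less than the scatter around it: the allowance counts for more than the median; what carries over to a next step computed alike is the barrier at B3LYP/def2-SVP plus the class's median, with an allowance of 0.9 kcal/mol, as an estimate of the barrier at B3LYP-D3(BJ)/def2-SVP: in the class itself that held for eight of ten or more of the steps. This step's own barriers, 95.1 kcal/mol at B3LYP/def2-SVP and 95.0 kcal/mol at B3LYP-D3(BJ)/def2-SVP, differ by 0.1 kcal/mol; with the median added the sum reads 94.5 kcal/mol and misses by 0.5 kcal/mol: within the allowance; on this step the median added makes the miss larger, not smaller. This step is one of the 125 steps counted.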